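Trust nothing yet beyond the drawing: `Fc1ccccc1[C:7]#[N+:5][S-:4].COC(=O)[CH:8]=[CH2:3]>>COC(=O)[C@@H:8]1[S:4][N:5]=[C:7](c2ccccc2F)[CH2:3]1`. One partner is `Fc1ccccc1[C:7]#[N+:5][S-:4]`. Here C7 carries a benzene ring with a fluorine atom on the ring carbon next to the point of attachment. C7 is joined to N5, which bears a formal plus charge, and N5 is joined to S4, which bears a formal minus charge. The other partner is `COC(=O)[CH:8]=[CH2:3]`. Its C8 carries the ester group, and C3 is a methylene end. Keep these labels in hand: every later number is tied to one of these atoms or to a bond between them.

The step drawn here, read from left to right, is a 1,3-dipolar cycloaddition of a nitrile sulfide to an alkene.

The drawing also fixes the bookkeeping. Two bonds form, C7-C3 and S4-C8. C3-C8 drops to a single bond. C7-N5 is drawn triple on the left and double on the right. The product as drawn, `COC(=O)[C@H:8]1[CH2:3][C:7](c2ccccc2F)=[N:5][S:4]1`, holds a five-membered ring. In that ring C8 stands between S4 and C3 with the ester group on it, and C7 stands between N5 and C3 with the fluorinated benzene ring on it.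

What does the drawing say about how any of this happens? Nothing: it gives two ends and a list of bond changes, with no energies and no timing. Three things have to be known. How high is the barrier? Where along the path does the transition state lie? And do the bonds change together or one after the other?

Any answer needs a stated footing. What follows is electronic energy at B3LYP-D3(BJ)/def2-SVP in the gas phase wherever nothing else is named, with each barrier counted from the complex of the two partners, and the charges are IAO charges and the bond orders are of Wiberg's kind, in the IAO basis.

At any point of the path a sceptic wants its place, its energy, and the length and bond order of each new bond. So take the pair C7-C3 and S4-C8 on the climb. At 25% of the stretch of the path in which the bonds change the electronic energy at B3LYP-D3(BJ)/def2-SVP in the gas phase is 11.2 kcal/mol above the complex of the two partners, with C7-C3 at 2.41 Å (bond order 0.16), S4-C8 at 2.88 Å (0.12).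

Where, then, is the top of the climb? The transition state lies at 36% of the stretch of the path in which the bonds change. Judged by how far the bond changes have come, the transition state is early.

How high is that top? The calculation gives a barrier of 12.2 kcal/mol in electronic energy above the complex of the two partners at B3LYP-D3(BJ)/def2-SVP in the gas phase, and beside it stands a barrier of 14.0 kcal/mol in electronic energy above the complex of the two partners at ωB97M-V/def2-TZVP//B3LYP-D3(BJ)/def2-SVP in the gas phase.

That leaves the question of timing. How do the bond changes run along the path? Along the path the bonds change in one stage. A sceptic wants that for each new bond as well. C7-C3 is half changed at 48% of the stretch of the path in which the bonds change, and S4-C8 is half changed at 57% of that stretch.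

How far have the two new bonds come on the other side of the saddle point? Look again at the same two distances and their bond orders. At 97% of the stretch of the path in which the bonds change the electronic energy at B3LYP-D3(BJ)/def2-SVP in the gas phase is 23.5 kcal/mol below the complex of the two partners, with C7-C3 at 1.55 Å (bond order 0.96), S4-C8 at 2.10 Å (0.81). The point at 97% of that stretch is not the path's end: its energy stands 6.7 kcal/mol above the minimum at the product end of the path. The step as a whole has a reaction energy in electronic energy between the minima at the two ends of the path at B3LYP-D3(BJ)/def2-SVP in the gas phase that comes to -30.2 kcal/mol. On the same geometries the more reliable ωB97M-V/def2-TZVP gives this step a reaction energy of -40.9 kcal/mol.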